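Which bonds change in `c1coc(S[C:1]([O:7][CH2:9][CH:8]=[CH2:6])=[S:4])c1>>c1coc(S[C:1](=[O:7])[S:4][CH2:6][CH:8]=[CH2:9])c1`, and what barrier does this step carry?

As drawn, C1 carries three groups: S4 by a double bond, O7 by a single bond, and a further sulfur atom that links it to a furan ring at the ring carbon next to the furan oxygen. O7 bears the allyl chain of `[CH2:6]=[CH:8][CH2:9][O:7][C:1](=[S:4])Sc1ccco1`: the methylene C9 is joined to O7, C8 is the middle carbon, and C6 is the terminal methylene, double-bonded to C8. S4 and C6 stand at the two ends of the six-atom chain S4, C1, O7, C9, C8, C6.

The step drawn here, read from left to right, is a concerted [3,3] rearrangement of an O-allylic thiono compound to the S-allylic thiolo compound.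

S4-C6 forms as a new bond and O7-C9 breaks. C1-O7 rises to a double bond, S4-C1 drops to a single bond, C8-C6 drops to a single bond, and C9-C8 rises to a double bond. At the saddle point these six reacting atoms form a ring of six atoms, a chair. The product `[CH2:9]=[CH:8][CH2:6][S:4][C:1](=[O:7])Sc1ccco1` has a carbonyl group at C1, which bears O7 and two sulfur atoms, and S4 now carries the allyl chain through C6, with C9 as its new terminal methylene.

The two barriers told here count from the reactant at its lowest located minimum; in this class one molecule passes through the saddle point; all at B3LYP-D3(BJ)/def2-SVP, geometries and harmonic frequencies too, as an ideal gas at 298.15 K and 1 atm. To the electronic barrier are added the changes in zero-point energy and thermal enthalpy and the entropy term, which is minus the temperature times the change in entropy. This step's barrier goes from 24.3 kcal/mol in electronic energy to 24.2 kcal/mol in free energy: by -0.1 kcal/mol. 236 of this class's steps give a median correction of -0.9 kcal/mol; their middle four fifths span -1.6 kcal/mol to -0.1 kcal/mol; the step told here lies at the upper end of that range. On a further step of the class take 0.9 kcal/mol off the electronic barrier and keep a margin of 0.8 kcal/mol: that held in at least four of five counted steps. On this step the rule predicts 23.4 kcal/mol, the calculation finds 24.2 kcal/mol, 0.8 kcal/mol away, inside the margin.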